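`C[CH:9]=[C:2]=O.C1COC([CH:7]=[O:1])O1>>C[C@H:9]1[C:2](=O)[O:1][C@@H:7]1C1OCCO1`

`O=[C:2]=[CH:9]F.C1COC([CH:7]=[O:1])O1>>O=[C:2]1[C@@H:9](F)[C@H:7](C2OCCO2)[O:1]1`

As drawn, from left to right, either reaction is a [2+2] cycloaddition of a ketene with a carbonyl compound to a beta-lactone.

The single change between the two structures is the group on C9: the methyl member carries a methyl group there, the fluoro member a fluorine atom. C9 is the end carbon of the ketene, and its other substituent is a hydrogen. It is a reacting atom that gains a bond, and the changed group sits directly on it. C2, the central ketene carbon, is double-bonded to C9 and to an oxygen. The partner is the same aldehyde in both members. Its carbonyl carbon C7 carries a hydrogen and a five-membered cyclic acetal, which has two oxygens and two methylene carbons and is attached through the carbon between the two oxygens. Its carbonyl oxygen is O1.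

Two bonds form in both members: C9-C7 and C2-O1. No bond breaks as drawn. C9-C2 drops to a single bond, and C7-O1 drops to a single bond. Each product is a beta-lactone with a four-membered ring. That ring runs through C2, C9, C7 and O1, and C2 keeps its outer carbonyl oxygen. C9 keeps the methyl group or the fluorine, C7 keeps the acetal, and both are drawn as stereocentres.

The numbers compared are electronic energies in the gas phase; the two barriers have the same kind of zero: the separated molecules; which barrier is the lower is said only for gaps over 1.0 kcal/mol; both levels use one set of geometries, optimised at B3LYP-D3(BJ)/def2-SVP.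

At B3LYP-D3(BJ)/def2-SVP, the methyl member has a barrier of 14.8 kcal/mol and the fluoro member one of 5.8 kcal/mol, a gap of 9.0 kcal/mol with the fluoro member as the lower.

At B3LYP-D3(BJ)/def2-TZVP one finds a barrier of 18.0 kcal/mol for the methyl member and of 8.5 kcal/mol for the fluoro member; between the two lies a gap of 9.5 kcal/mol, the fluoro member being the lower.

The methyl member's barrier moves by +3.2 kcal/mol from B3LYP-D3(BJ)/def2-SVP to B3LYP-D3(BJ)/def2-TZVP, the fluoro member's by +2.7 kcal/mol; taken as the fluoro member's barrier less the methyl member's, the gap is -9.0 kcal/mol at B3LYP-D3(BJ)/def2-SVP and -9.5 kcal/mol at B3LYP-D3(BJ)/def2-TZVP, a move of 0.5 kcal/mol.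

Among 461 counted pairs that 357 reactions of the class form, 2.8 kcal/mol is the median size of a barrier's move and 0.4 kcal/mol that of a gap's; eight of ten gaps move by 0.8 kcal/mol or less; counted over the 338 pairs whose gap is called at B3LYP-D3(BJ)/def2-SVP: the same order at B3LYP-D3(BJ)/def2-TZVP in 323, the other order in none, too close to call in 15; the count takes in this pair too.

If a further pair of this class is in question, carry the gap over from B3LYP-D3(BJ)/def2-SVP to B3LYP-D3(BJ)/def2-TZVP unchanged and allow 0.8 kcal/mol, which covers eight cases of ten; the barriers themselves move at least twice as far: 2.8 kcal/mol in the median against 0.4 kcal/mol; how true either level is lies outside these numbers.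

For this pair the gap's move is 0.5 kcal/mol: within the 0.8 kcal/mol that covers eight cases of ten; the pair's order holds: the fluoro member has the lower barrier at B3LYP-D3(BJ)/def2-SVP and at B3LYP-D3(BJ)/def2-TZVP.

How often such an estimate holds was counted on some computed cases of the class; for further cases it may hold less often.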